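`COC[N:3]=[N+:6]=[N-:8].CS(=O)(=O)[C:2](C)=[CH2:1]`

Student: What happens along the path when this azide meets this alkene, and how high is the barrier?

Tutor: Let us begin with the ring of atoms in which the bonds change: N3, N6, N8, C1 and C2, five atoms, which you can pick out in the reaction as drawn, `COC[N:3]=[N+:6]=[N-:8].CS(=O)(=O)[C:2](C)=[CH2:1]>>COC[N:3]1[N:6]=[N:8][CH2:1][C@:2]1(C)S(C)(=O)=O`.

As drawn, from left to right, this step is a 1,3-dipolar cycloaddition of an azide to an alkene.

Read the azide from its substituted end. N3 carries the methoxymethyl group and is bonded to N6, and N6 is bonded to N8, the terminal nitrogen. As drawn, N6 has a formal positive charge and N8 a formal negative one. In the alkene, C1 is the methylene end, doubly bonded to C2, and C2 carries a methyl group and a methylsulfonyl group.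

Now compare the two sides of the drawing. N3-C2 forms and N8-C1 forms, so a ring closes through these two new bonds. C2-C1 drops to a single bond, and N3-N6 drops to a single bond. In the drawn ring, N6 and N8 are joined by a double bond, and neither formal charge remains. C2 now holds four different groups: N3, C1, the methyl group and the methylsulfonyl group.

That much can be read from the structures. For the path itself we turn to the calculation, and two conventions apply from here on. The setting, unless another is named: electronic energy, B3LYP-D3(BJ)/def2-SVP, the gas phase, with a barrier measured from the complex of the two partners. Bond orders are Wiberg bond orders in the IAO basis.

Keep your eye on N3, C2, N8 and C1 along the path: 25% of the way along the stretch of the path in which the bonds change, the electronic energy at B3LYP-D3(BJ)/def2-SVP in the gas phase lies 15.4 kcal/mol above the complex of the two partners; N3-C2 measures 2.32 Å (bond order 0.14), N8-C1 measures 2.31 Å (0.17).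

Where does the transition state lie? The transition state lies at 48% of the stretch of the path in which the bonds change.

How high is the climb to it? The computed climb is a barrier that comes to 19.6 kcal/mol above the complex of the two partners, in electronic energy at B3LYP-D3(BJ)/def2-SVP in the gas phase. Beside it stands a barrier that comes to 23.5 kcal/mol above the complex of the two partners, in electronic energy at ωB97M-V/def2-TZVP//B3LYP-D3(BJ)/def2-SVP in the gas phase.

How far have the forming bonds changed at the transition state? At the transition state the two forming bonds stand, on average, at 39% of their change in bond order; under 40% counts as early and over 60% as late, so it is early; the per cent of the stretch measures something else, the place on the way. The path has a single stage.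

Now look again at N3-C2 and N8-C1: 74% of the way along the stretch of the path in which the bonds change, the electronic energy at B3LYP-D3(BJ)/def2-SVP in the gas phase lies 9.5 kcal/mol above the complex of the two partners; N3-C2 measures 1.88 Å (bond order 0.65), N8-C1 measures 1.67 Å (0.82).

At 74% of that stretch the path is not yet at its end: the energy there lies 26.7 kcal/mol above the minimum at the product end of the path. The step carries a reaction energy of -17.2 kcal/mol between the minima at the two ends of the path, in electronic energy at B3LYP-D3(BJ)/def2-SVP in the gas phase.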